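Question: what number is "the barrier" of the step below, given that one saddle point can be counted from more than one starting point and at more than one level?

The step as drawn is `CO/[C:5]([CH:3]=[CH2:8])=[CH:7]\COC/[CH:9]=[CH:1]/OC>>CO[C:5]1=[CH:3][CH2:8][C@@H:1](OC)[C@@H:9]2COC[C@H:7]12`. C5 bears a methoxy group and a vinyl group whose methylene end is C8. C1 bears the second methoxy group. A tether of two methylene groups around one oxygen atom links C7 to C9. C8-C1 and C7-C9 form. C3-C5 rises to a double bond, while C8-C3, C5-C7 and C1-C9 each drop to a single bond. The product has a six-membered carbon ring fused to a five-membered ring that holds the tether oxygen.

As drawn, from left to right, this step is an intramolecular Diels-Alder reaction.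

At the saddle point the ring fusion is cis. How high is this saddle point, from which minimum is it counted, and what happens to the number at other levels and in a continuum solvent?

The level is ωB97M-V/def2-TZVP//B3LYP-D3(BJ)/def2-SVP in the gas phase and the energies are given in electronic energy, unless something else is named; a barrier is counted from the reactant at its lowest located minimum. On this convention the calculation gives the step a barrier of 32.6 kcal/mol in electronic energy above the reactant at its lowest located minimum at ωB97M-V/def2-TZVP//B3LYP-D3(BJ)/def2-SVP in the gas phase.

The path itself starts from a minimum of its own. Counted from there, the step has a barrier of 30.5 kcal/mol in electronic energy above the minimum at the reactant end of the path at ωB97M-V/def2-TZVP//B3LYP-D3(BJ)/def2-SVP in the gas phase.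

Now the level of theory, with the geometries kept. The barrier in electronic energy above the reactant at its lowest located minimum in the gas phase, always with the saddle point and the minima on both sides as optimised at B3LYP-D3(BJ)/def2-SVP, comes to 27.2 kcal/mol at B3LYP-D3(BJ)/def2-SVP, 29.8 kcal/mol at B3LYP-D3(BJ)/def2-TZVP, 30.9 kcal/mol at M06-2X/6-311+G(d,p), 32.0 kcal/mol at M06-2X/def2-TZVP and 32.6 kcal/mol at ωB97M-V/def2-TZVP.

Each of these can also be read as a shift against the level of the geometry. Taking that reference, in electronic energy in the gas phase, the change from B3LYP-D3(BJ)/def2-SVP to B3LYP-D3(BJ)/def2-TZVP//B3LYP-D3(BJ)/def2-SVP raises the barrier, counted from the reactant at its lowest located minimum, by 2.5 kcal/mol. Likewise, in electronic energy in the gas phase, the change from B3LYP-D3(BJ)/def2-SVP to M06-2X/6-311+G(d,p)//B3LYP-D3(BJ)/def2-SVP raises the barrier, counted from the reactant at its lowest located minimum, by 3.7 kcal/mol. And in electronic energy in the gas phase, the change from B3LYP-D3(BJ)/def2-SVP to M06-2X/def2-TZVP//B3LYP-D3(BJ)/def2-SVP raises the barrier, counted from the reactant at its lowest located minimum, by 4.8 kcal/mol.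

What does a continuum solvent do to the number? For one solvent, going from the gas phase to a conductor-like polarizable continuum model of acetonitrile at B3LYP-D3(BJ)/def2-SVP, in electronic energy, moves the barrier, counted from the reactant at its lowest located minimum, by 0.5 kcal/mol, which counts as about the same, and going from the gas phase to the SMD (solvation model based on density) continuum model of acetonitrile at B3LYP-D3(BJ)/def2-SVP, in electronic energy, moves the barrier, counted from the reactant at its lowest located minimum, by 0.7 kcal/mol, which counts as about the same. For the other solvent, going from the gas phase to a conductor-like polarizable continuum model of toluene at B3LYP-D3(BJ)/def2-SVP, in electronic energy, moves the barrier, counted from the reactant at its lowest located minimum, by 0.2 kcal/mol, which counts as about the same, and going from the gas phase to the SMD (solvation model based on density) continuum model of toluene at B3LYP-D3(BJ)/def2-SVP, in electronic energy, moves the barrier, counted from the reactant at its lowest located minimum, by 0.2 kcal/mol, which counts as about the same.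

Where does the step lead? The step has a reaction energy of -37.7 kcal/mol in electronic energy between the minima at the two ends of the path at B3LYP-D3(BJ)/def2-SVP in the gas phase. It has a reaction energy of -41.8 kcal/mol in electronic energy between the minima at the two ends of the path at ωB97M-V/def2-TZVP//B3LYP-D3(BJ)/def2-SVP in the gas phase.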